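The bonds to be made and broken carry their atom labels in `[O:2]=[CH2:9].C=C(C)[CH:5]([OH:1])[C:7](=C)C>>C=[C:7](C)[CH2:9][OH:2].C=C(C)[CH:5]=[O:1]`. In this step, as in every member of its class, a carbon-carbon bond forms, a hydrogen-oxygen bond forms, a carbon-carbon bond breaks, a hydrogen-oxygen bond breaks, a carbon-oxygen single bond becomes a double bond and a carbon-oxygen double bond becomes a single bond; the members are steps that start from two molecules, all from a public data set and recomputed here. Membership goes by the changing bonds and by which of them share an atom, not by what else the molecules bear; the largest member has 10 non-hydrogen atoms.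

C9-C7 and O2-H1 are the two bonds that form; C7-C5 and H1-O1 are the two that break. The first partner, `[CH2:9]=[O:2]`, is formaldehyde: C9 bears two hydrogens and is double-bonded to O2, and O2 bears nothing further. The second partner, `C=C(C)[CH:5]([OH:1])[C:7](=C)C`, is a secondary alcohol with two isopropenyl groups on its carbinol carbon. That carbon, C5, bears one hydrogen, the hydroxyl oxygen O1 and both of these groups, and C7 is the attachment carbon of one of them. Besides its bond to C5, C7 bears a methyl group and a methylene end joined to it by a double bond. O1 bears H1, the hydroxyl hydrogen. H1 passes from O1 to O2, and C7 passes from C5 to C9. C5-O1 rises to a double bond, and C9-O2 drops to a single bond. At the saddle point the reacting atoms form a ring of six atoms: O2, C9, C7, C5, O1 and H1. Two neutral molecules enter and two neutral molecules leave. New in the allylic alcohol `C=[C:7](C)[CH2:9][OH:2]` is the hydroxymethyl group on C7, where C9 now bears O2 and O2 bears the former H1. New in the unsaturated aldehyde `C=C(C)[CH:5]=[O:1]` is the formyl group, where C5 now bears a double bond to O1.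

Geometries from B3LYP-D3(BJ)/def2-SVP; on them electronic energies in the gas phase, barriers from the separated molecules. From B3LYP-D3(BJ)/def2-SVP to ωB97M-V/def2-TZVP this step's barrier goes from 39.4 kcal/mol to 50.1 kcal/mol: by +10.7 kcal/mol. The class's own record, 119 steps computed alike: a median move of +9.9 kcal/mol, eight of ten from +7.4 kcal/mol to +12.7 kcal/mol: this step lies inside that span. The barrier at ωB97M-V/def2-TZVP of a next step computed alike is estimated by its barrier at B3LYP-D3(BJ)/def2-SVP with the class's median added, give or take 2.8 kcal/mol: the sum lay that near in eight of ten or more of the steps counted. Two distances for this step: 10.7 kcal/mol between its barriers at B3LYP-D3(BJ)/def2-SVP and at ωB97M-V/def2-TZVP as they stand, 0.8 kcal/mol once the median is added (49.3 kcal/mol): the latter is within the allowance. This step is one of the 119 steps counted.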